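The ring of atoms in which the bonds change, in the step `C[C:3]1(O)C[C:7]1(NN)[OH:9].[CH2:1]=[CH2:2]>>C[C:3](O)(C[C:7](NN)=[O:9])[CH2:2][CH3:1]`, has six members at the saddle point: C1, C2, C3, C7, O9 and H9 in that order, with H9 closing back onto C1. A class here gathers steps in which the same bonds change; in this step a carbon-carbon bond forms, a carbon-hydrogen bond forms, a carbon-carbon bond breaks, a hydrogen-oxygen bond breaks, a carbon-oxygen single bond becomes a double bond and a carbon-carbon double bond becomes a single bond; its fellow members are steps that start from two molecules, from a public data set, recomputed here. Of a structure only the changing bonds, and which of them have an atom in common, decide on membership; 10 non-hydrogen atoms is the largest member's size.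

Now the partners, as drawn. The larger molecule is a cyclopropanol: a ring of three carbons made up of C3, C7 and one unlabelled methylene group. C3 bears a methyl group and a hydroxyl group. C7 bears the hydroxyl group O9-H9 and a hydrazinyl group, a chain of two nitrogens attached through one of them. Note for later use: both oxygen-bearing ring carbons are bonded directly to each other. The other molecule is ethene, with C1 and C2 as its two methylene ends, joined by a double bond.

Bond by bond: C3-C7 breaks, which opens the three-membered ring. O9-H9 breaks as well. C3-C2 forms, joining the methyl-bearing ring carbon to one end of the ethene. C1-H9 forms, putting the former hydroxyl hydrogen on the other end. C7-O9 rises to a double bond, and C2-C1 drops to a single bond.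

The product is an open chain with no ring. C3 is now a tertiary alcohol carbon with a new ethyl group, made of C2 and C1, and C1 is a methyl carbon holding the former H9. C7 is the carbonyl carbon of a hydrazide.

One level throughout, B3LYP-D3(BJ)/def2-SVP, gas phase, geometries and harmonic frequencies included; in this class two molecules meet at the saddle point; each barrier is taken from the separated molecules. No vibration is ever at rest; what all of them keep at absolute zero is the zero-point energy, and its change enters the barrier. This step's barrier goes from 28.4 kcal/mol in electronic energy to 27.1 kcal/mol with zero-point energy: by -1.3 kcal/mol. Four in five of 67 counted steps of the class show a correction from -3.3 kcal/mol to -1.3 kcal/mol, median -2.2 kcal/mol; this step's correction lies at the upper end of that range. For a further step of the class: its electronic barrier less 2.2 kcal/mol, margin 1.1 kcal/mol: enough in at least four of five counted steps. Tried on this step: 28.4 kcal/mol with 2.2 kcal/mol taken off comes to 26.2 kcal/mol; the calculation gives 27.1 kcal/mol: 0.9 kcal/mol off, inside the margin. B3LYP-D3(BJ)/def2-SVP puts this step's electronic barrier too low: on the same geometries ωB97M-V/def2-TZVP gives 41.0 kcal/mol.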